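The reactant `C[C:8](=[CH2:1])[CH2:5][O:9][C:6](C)=[S:3]` carries a methyl group on C8, the middle carbon of the allylic unit, and a second methyl group on C6, the thiocarbonyl carbon. C1 and C5 are the methylene ends of that unit, O9 links C5 to C6, and S3 is doubly bonded to C6. The product is `C[C:8]([CH2:1][S:3][C:6](C)=[O:9])=[CH2:5]`. As drawn, from left to right, this step is a [3,3] rearrangement of an O-allylic thiono compound to the S-allylic thiolo compound, drawn as one step.

Comparing the two drawings, S3-C1 forms and O9-C5 breaks. C6-O9 rises to a double bond and S3-C6 drops to a single bond, while C5-C8 rises to a double bond and C8-C1 drops to a single bond. How long are the forming and breaking bonds at the saddle point? Which of them has come further, and where between reactant and product does this point lie?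

In the calculation, the reacting atoms form a chair ring of six atoms, with S3-C1 at 2.61 Å and O9-C5 at 1.90 Å at the transition state. The ends of the path supply the reference lengths: O9-C5 measuring 1.44 Å at the reactant end of the path and S3-C1 measuring 1.84 Å at the product end of the path.

For the progress of each bond, by bond order is meant the Wiberg bond order in the IAO basis, by charge the IAO charge, at B3LYP-D3(BJ)/def2-SVP. S3-C1 has made 28% of its change in bond order at the transition state, and O9-C5 has made 52% of its change in bond order. At the transition state, S3-C1 is less advanced than O9-C5. As for the position of the saddle point, the two forming and breaking bonds have made 40% of their change in bond order on average at the transition state, and this is a central transition state. How many stages does the path have? Along the path the bonds change in one stage; the structure has a synchronicity of 0.71 at the transition state.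

Which of the two heteroatoms takes up charge on the way to the saddle point? The calculation sets a charge of -0.30 e on O9 at the reactant end of the path beside a charge of -0.40 e on O9 at the transition state. For the sulfur atom, the pair is a charge of -0.18 e on S3 at the reactant end of the path and a charge of -0.17 e on S3 at the transition state.

How high is the climb, and where does the step end? Unless something else is named, an energy here is an electronic energy at ωB97M-V/def2-TZVP on geometries from B3LYP-D3(BJ)/def2-SVP in the gas phase and a barrier is counted from the reactant at its lowest located minimum. The calculation gives a barrier that comes to 34.9 kcal/mol above the reactant at its lowest located minimum, in electronic energy at ωB97M-V/def2-TZVP//B3LYP-D3(BJ)/def2-SVP in the gas phase. The step closes with a reaction energy of -12.9 kcal/mol between the reactant and the product, each at its lowest located minimum, in electronic energy at ωB97M-V/def2-TZVP//B3LYP-D3(BJ)/def2-SVP in the gas phase.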